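Notes to self, for later. The forecaster saw the two structures, the bonds that change, the level, the medium and what was asked. It saw no number from the calculation. The drawing it worked from: `C[SiH:2](C)[CH2:4][C:9](c1cccc(Br)c1)=[O:5]>>C[SiH:2](C)[O:5][C:9](c1cccc(Br)c1)=[CH2:4]`.

The step drawn here, read from left to right, is a 1,3-shift of a silyl group from carbon to oxygen.

Reading the left side: Si2 carries two methyl groups and a hydrogen, and it is bonded to C4, a methylene carbon. C4 is bonded to C9, the carbonyl carbon, and C9 bears O5 and a benzene ring with bromine in the meta position. Reading the right side: Si2 is bonded to O5, and C4 is now a methylene end, double-bonded to C9. The two methyl groups and the hydrogen stay on silicon, and the ring stays on C9. Across the arrow, Si2-O5 forms and Si2-C4 breaks. C4-C9 rises to a double bond and C9-O5 drops to a single bond.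

From these structures alone, what would the step cost, and what would its saddle point look like?

The forecaster pictured a cyclic transition state with silicon bridging C4 and O5. The forecaster reasoned that the strength of the silicon-oxygen bond relative to the silicon-carbon bond should make the step exothermic. The forecaster argued that the aryl group on C9 should slightly withdraw electron density and stabilise enolate-like character on the carbon fragment. The forecaster judged that the two methyl groups and the hydrogen would leave silicon free to expand its coordination. The forecaster reasoned that a thermal shift through such a ring would carry an energy penalty, and that silicon should tolerate the geometry better than carbon would. At the saddle point, Si2-C4 was expected to be stretched past a normal single bond and still unbroken, and Si2-O5 was expected to remain long against the bond in the finished silyl ether. The forecaster concluded that the cyclic geometry would force both bonds to be partly made and partly broken at once, and that the transition state would be central.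

Now the calculation. For the energies, barriers are counted from the reactant at its lowest located minimum; unless something else is named they are given in electronic energy, in the gas phase, at ωB97M-V/def2-TZVP//B3LYP-D3(BJ)/def2-SVP.

How high is the barrier? The calculation gives a 29.6 kcal/mol barrier in electronic energy above the reactant at its lowest located minimum at ωB97M-V/def2-TZVP//B3LYP-D3(BJ)/def2-SVP in the gas phase.

The blind forecast of 33.0 kcal/mol for the barrier in electronic energy above the reactant at its lowest located minimum at ωB97M-V/def2-TZVP//B3LYP-D3(BJ)/def2-SVP in the gas phase came out 3.4 kcal/mol too high.

The step as a whole comes with a -8.7 kcal/mol reaction energy in electronic energy between the separate, relaxed molecules of the two sides at ωB97M-V/def2-TZVP//B3LYP-D3(BJ)/def2-SVP in the gas phase.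

Next, the geometry, starting with the bond that breaks. The optimised path has an Si2-C4 distance of 1.91 Å at the reactant end of the path and an Si2-C4 distance of 2.25 Å at the transition state.

The forecast of 2.30 Å for Si2-C4 came out 0.05 Å too long, which counts as a hit.

The forming bond has an Si2-O5 distance of 1.70 Å at the product end of the path, set against an Si2-O5 distance of 1.97 Å at the transition state.

The forecast of 1.98 Å for Si2-O5 came out 0.01 Å too long, which counts as a hit.

What moves at the saddle point? It has a single imaginary frequency of 428i cm-1. Of the stretching of the two forming and breaking bonds in the imaginary mode, Si2-O5 makes up 31%, and of the stretching of the two forming and breaking bonds in the imaginary mode, Si2-C4 makes up 69%. Along the path, the path has a single stage.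

For the bonds and atoms, by bond order is meant the Wiberg bond order in the IAO basis, by charge the IAO charge, at B3LYP-D3(BJ)/def2-SVP.

Charges on the three atoms around the moving group: silicon carries 0.97 e on Si2 at the reactant end of the path and 1.05 e on Si2 at the transition state. The oxygen has -0.41 e on O5 at the reactant end of the path and -0.50 e on O5 at the transition state. The methylene carbon has -0.58 e on C4 at the reactant end of the path and -0.54 e on C4 at the transition state.

How far has each bond come at the saddle point? The two bonds at silicon show Si2-O5 with a bond order of 0.42 and Si2-C4 with a bond order of 0.40. The two bonds of the carbon-carbon-oxygen backbone show C4-C9 with a bond order of 1.33 and C9-O5 with a bond order of 1.37. Si2-O5 stands at 55% of its change in bond order, and Si2-C4 stands at 54% of its change in bond order. The two forming and breaking bonds have made 55% of their change in bond order on average. Si2-O5 and Si2-C4 are about equally far along at the transition state.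

As for where the saddle point lies, the blind forecast that the transition state would be central holds: the saddle point is central.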